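In the step `CC[C:8](C)=[N+:1]=[N-:3].CC(=O)O[CH:9]=[CH2:2]>>CC[C@@:8]1(C)[N:1]=[N:3][CH2:2][C@@H:9]1OC(C)=O`, which bonds change and how high is the barrier?

The reacting atoms form a ring of five atoms at the transition state: C8, N1, N3, C2 and C9, in that sequence around the ring, with C9 joining back to C8. Three of these atoms come from the diazo compound `CC[C:8](C)=[N+:1]=[N-:3]` and two from vinyl acetate `[CH2:2]=[CH:9]OC(C)=O`. In the diazo compound, C8 bears a methyl group and an ethyl group and is double-bonded to N1, which is double-bonded in turn to N3. N1 carries the formal plus charge and N3 the formal minus charge, so the three atoms make a chain with C8 and N3 as its two ends. In vinyl acetate, C9 bears one hydrogen and the oxygen of the ester group, C2 is a methylene end with two hydrogens, and a double bond joins C9 to C2.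

Two ends on one side and two carbons on the other can pair in two ways. The product as drawn, `CC[C@@:8]1(C)[N:1]=[N:3][CH2:2][C@@H:9]1OC(C)=O`, shows which: C8 is joined to C9, the carbon with the ester group, and N3 is joined to C2, the methylene end. So two bonds form, C8-C9 and N3-C2, and they close the ring. C8-N1 drops to a single bond, and C9-C2 drops to a single bond. N1-N3 is drawn double on both sides of the arrow. Nothing leaves: every atom of both reactants stands in the product, and no hydrogen moves. The ester group stays whole on C9. C8 ends with four single bonds, to the methyl group, the ethyl group, N1 and C9. The formal charges of N1 and N3 are gone, so the product is drawn neutral at every atom. C8 and C9 are stereocentres as drawn, next to each other in the ring.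

No structure was relaxed in a solvent: each number there rests on single points at the gas-phase geometries and is set against the gas phase; energies are electronic, at B3LYP-D3(BJ)/def2-SVP, the barrier counted from the complex of the two partners; 0.5 kcal/mol or less counts as about the same. The calculation gives a barrier of 15.9 kcal/mol in the gas phase. With the conductor-like model, acetonitrile lowers the barrier by 0.2 kcal/mol; toluene lowers it by 0.1 kcal/mol: both count as about the same as in the gas phase. With SMD, acetonitrile lowers the barrier by 0.7 kcal/mol; toluene lowers it by 0.5 kcal/mol: the second counts as about the same as in the gas phase. The conductor-like model and SMD lie within 0.5 kcal/mol of each other in the barrier, for each solvent.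

The charges are IAO charges. The labelled atoms are C8, the carbon bearing the methyl and ethyl groups, the nitrogens N1 and N3, C9, the carbon bearing the ester oxygen, and C2, the methylene end; at them C8-C9 and N3-C2 form, C8-N1 and C9-C2 drop to single bonds, and N1-N3 is drawn double on both sides. The labelled atoms bear 0.27 e less charge, whatever its sign, at the transition state than at the reactant end of the path. In every 100 steps computed alike whose labelled atoms bear over 0.10 e less charge, signs aside, at the transition state, acetonitrile in the conductor-like model lowers the barrier in 31, raises it in 33 and leaves it about the same in 36: this step belongs to the 36 with about the same barrier; in SMD acetonitrile lowers this step's barrier.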